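`COC(OC)/[C:6](=[N:3]\C)[C:5](C)=[N+:4]=[N-:8]`

The thought on seeing the structures goes to the two nitrogen atoms N3 and N8 at the ends of an open chain: `COC(OC)/[C:6](=[N:3]\C)[C:5](C)=[N+:4]=[N-:8]>>COC(OC)[c:6]1[n:3](C)[n:8][n:4][c:5]1C`. The step drawn here, read from left to right, is a ring closure of an alpha-diazoimine to a 1,2,3-triazole. In the reactant N3 carries a methyl group and is double bonded to C6, which also bears the acetal group. C5 carries a second methyl group and is bound to N4, and N4 and N8 are the two nitrogen atoms of the diazo group. The one bond drawn as new is N3-N8, and it closes the ring. The product is drawn with a five-membered ring holding three nitrogen atoms and two carbon atoms.

The forecaster reasoned that the lone pair of N3 would attack N8. The forecaster argued that the two ends would be matched, with N3 nucleophilic and N8 carrying a partial negative charge, but that reason is mistaken: N8 suits a nucleophile because it is the electrophilic end of the diazo group, not because of any negative charge. The forecaster judged that the closure would be strongly downhill because an aromatic ring would be created and the diazo function consumed. The forecaster assumed that the substituents would matter mostly through geometry. The acetal group on C6 was thought to be remote from the forming bond. Reaching a closing arrangement should cost some energy on top of the electronic barrier, because the lone pair of N3 would have to turn toward N8. The forecaster concluded that the barrier would be moderate rather than high. The forecaster inferred that so stable a product would mean an early transition state. The forecaster pictured N3 and N8 as still apart at that point, at a separation longer than the final ring bond.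

For the energies that now come, barriers are counted from the reactant at its lowest located minimum; unless something else is named they are given in free energy (low modes after Grimme, 1 M), in the gas phase, at ωB97M-V/def2-TZVP//B3LYP-D3(BJ)/def2-SVP. The computed path has a saddle point with a single imaginary frequency of 188i cm-1, and the path runs in one stage. Across the step the calculation gives a reaction energy of -29.8 kcal/mol in free energy (low modes after Grimme, 1 M) between the separate, relaxed molecules of the two sides at ωB97M-V/def2-TZVP//B3LYP-D3(BJ)/def2-SVP in the gas phase. The path carries a barrier in free energy (low modes after Grimme, 1 M) above the reactant at its lowest located minimum at ωB97M-V/def2-TZVP//B3LYP-D3(BJ)/def2-SVP in the gas phase that comes to 9.3 kcal/mol. The blind forecast of 18.0 kcal/mol for the barrier in free energy (low modes after Grimme, 1 M) above the reactant at its lowest located minimum at ωB97M-V/def2-TZVP//B3LYP-D3(BJ)/def2-SVP in the gas phase came out 8.7 kcal/mol too high.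

The optimised saddle point has N3-N8 measuring 2.41 Å at the transition state. The forecast of 2.05 Å for N3-N8 came out 0.36 Å too short. The closed ring then has N3-N8 measuring 1.34 Å at the product end of the path.

For the electronic side of the saddle point, bond orders are Wiberg bond orders in the IAO basis and charges are IAO charges, at B3LYP-D3(BJ)/def2-SVP. The structure shows an N3-N8 bond order of 0.24 at the transition state. Along the chain stand a C6-C5 bond order of 1.11, an N3-C6 bond order of 1.75 and an N4-N8 bond order of 2.23. N3-N8 has covered 14% of the way to its product bond order. The blind forecast that the transition state would be early holds: this is an early transition state.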